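The question asks how high the barrier of the step `CCO[C@@H:2]1[CH:6]=[C:3](OC)[C:1]1=O>>CCO/[CH:2]=[CH:6]/[C:3](OC)=[C:1]=O` is, and which of its possible numbers is meant when someone says "the barrier".

The ring bond C1-C2 breaks. In the same step C1-C3 rises to a double bond, C6-C2 rises to a double bond and C3-C6 drops to a single bond. The reactant `CCO[C@@H:2]1[CH:6]=[C:3](OC)[C:1]1=O` is a four-membered ring. C1 carries the carbonyl oxygen, C2 the ethoxy group and C3 the methoxy group. In the product `CCO/[CH:2]=[CH:6]/[C:3](=[C:1]=O)OC` the ring is open, and the chain runs from C2 through C6 and C3 to C1. As drawn, from left to right, this step is an electrocyclic ring opening of a cyclobutenone to a vinylketene.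

Several things are open. How high is the saddle point between these two structures? How does that height change from one kind of energy to the next? From where is it counted? And where does the step lead?

The answer needs a convention: unless something else is named, an energy here is an electronic energy at ωB97M-V/def2-TZVP on geometries from B3LYP-D3(BJ)/def2-SVP in the gas phase, and a barrier is counted from the reactant at its lowest located minimum. On that footing the step has a 31.0 kcal/mol barrier in electronic energy above the reactant at its lowest located minimum at ωB97M-V/def2-TZVP//B3LYP-D3(BJ)/def2-SVP in the gas phase.

The bare electronic energy is the starting point for the other kinds. With the zero-point energy included, the calculation finds a 29.1 kcal/mol barrier in electronic energy with zero-point energy above the reactant at its lowest located minimum at ωB97M-V/def2-TZVP//B3LYP-D3(BJ)/def2-SVP in the gas phase. Seen as a shift, going from electronic energy to electronic energy with zero-point energy at B3LYP-D3(BJ)/def2-SVP in the gas phase lowers the barrier, counted from the reactant at its lowest located minimum, by 1.9 kcal/mol. Enthalpy comes next, and the step shows a 29.2 kcal/mol barrier in enthalpy above the reactant at its lowest located minimum at ωB97M-V/def2-TZVP//B3LYP-D3(BJ)/def2-SVP in the gas phase. Free energy then brings a 28.8 kcal/mol barrier in free energy (harmonic, 1 atm) above the reactant at its lowest located minimum at ωB97M-V/def2-TZVP//B3LYP-D3(BJ)/def2-SVP in the gas phase. With the low modes treated after Grimme, the step has a 28.8 kcal/mol barrier in free energy (low modes after Grimme, 1 atm) above the reactant at its lowest located minimum at ωB97M-V/def2-TZVP//B3LYP-D3(BJ)/def2-SVP in the gas phase.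

One choice remains for a free energy. The standard state of a dissolved species is the fixed concentration at which its free energy is counted. The harmonic treatment on this footing yields a 28.8 kcal/mol barrier in free energy (harmonic, 1 M) above the reactant at its lowest located minimum at ωB97M-V/def2-TZVP//B3LYP-D3(BJ)/def2-SVP in the gas phase. The treatment after Grimme yields a 28.8 kcal/mol barrier in free energy (low modes after Grimme, 1 M) above the reactant at its lowest located minimum at ωB97M-V/def2-TZVP//B3LYP-D3(BJ)/def2-SVP in the gas phase. As a shift for this last kind, going from electronic energy to free energy (low modes after Grimme, 1 M) at B3LYP-D3(BJ)/def2-SVP in the gas phase lowers the barrier, counted from the reactant at its lowest located minimum, by 2.2 kcal/mol.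

All of these figures start from the reactant at its lowest located minimum. The minimum at the reactant end of the path is a starting point of its own. Counted from there, the step has a 29.6 kcal/mol barrier in electronic energy above the minimum at the reactant end of the path at ωB97M-V/def2-TZVP//B3LYP-D3(BJ)/def2-SVP in the gas phase.

Where does the step lead? It has a reaction energy of 9.5 kcal/mol in electronic energy between the minima at the two ends of the path at ωB97M-V/def2-TZVP//B3LYP-D3(BJ)/def2-SVP in the gas phase. The geometry level shows a reaction energy of 6.1 kcal/mol in electronic energy between the minima at the two ends of the path at B3LYP-D3(BJ)/def2-SVP in the gas phase.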